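Which bonds have to be made and broken in `O=[C:5]=[C:7](F)F.CC[C:6]#[C:3][Si](C)(C)C>>CC[C:6]1=[C:3]([Si](C)(C)C)[C:7](F)(F)[C:5]1=O`? C7-C3 and C5-C6 have to be made. Nothing in the drawing breaks outright. In the same step C7-C5 drops to a single bond and C6-C3 drops from a triple to a double bond. The partner `O=[C:5]=[C:7](F)F` brings C5, which holds the oxygen, and C7, which holds two fluorines. The alkyne brings C3 and C6. The product `CC[C:6]1=[C:3]([Si](C)(C)C)[C:7](F)(F)[C:5]1=O` has a four-membered ring that holds a ketone and a double bond. In that ring C5 is the carbonyl carbon, C7 is the carbon with the two fluorines, and C3 and C6 are the two ends of the double bond. All eight members share this bond pattern and this kind of ring.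

What changes from one member to the next? The partner with its fluorines stays the same throughout, and the ethyl group on C6 stays as well. Only the group on C3 varies. It stands directly on an atom of the new bond C7-C3, while the new bond C5-C6 starts from the other alkyne carbon.

Which atom sits directly on C3? Sorting by that atom gives three groups. Silicon stands there in the trimethylsilyl member, `CC[C:6]#[C:3][Si](C)(C)C`. Oxygen stands there in the acetoxy and trifluoromethoxy members, `CC[C:6]#[C:3]OC(C)=O` and `CC[C:6]#[C:3]OC(F)(F)F`. That oxygen carries a carbonyl carbon in the acetoxy member and a carbon with three fluorines in the trifluoromethoxy member. Carbon stands there in the other five members: propyl, tert-butyl, isobutyl, cyclobutyl and (trimethylsilyl)methyl. Among these five, the atom on C3 is a methylene in the propyl, isobutyl and (trimethylsilyl)methyl members, a ring carbon with one hydrogen in the cyclobutyl member, and a quaternary carbon in the tert-butyl member. The (trimethylsilyl)methyl member also holds silicon, attached to that methylene, one atom out from C3.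

How high is the barrier for each member? Here the level is ωB97M-V/def2-TZVP//B3LYP-D3(BJ)/def2-SVP in the gas phase, energies are told in electronic energy and a barrier is measured from the complex of the two partners, save where something else is named. Setting the silicon-bound group beside a plain chain, the calculation finds that the barrier in electronic energy above the complex of the two partners at ωB97M-V/def2-TZVP//B3LYP-D3(BJ)/def2-SVP in the gas phase for the trimethylsilyl member, 6.0 kcal/mol, and that for the propyl member, 5.8 kcal/mol, are about the same. For the two branched chains, the barrier in electronic energy above the complex of the two partners at ωB97M-V/def2-TZVP//B3LYP-D3(BJ)/def2-SVP in the gas phase for the tert-butyl member, 5.3 kcal/mol, and that for the isobutyl member, 5.8 kcal/mol, are about the same. Two further carbon-bound groups stand side by side in the computed values: the barrier in electronic energy above the complex of the two partners at ωB97M-V/def2-TZVP//B3LYP-D3(BJ)/def2-SVP in the gas phase for the cyclobutyl member, 5.9 kcal/mol, is higher than that for the (trimethylsilyl)methyl member, 4.5 kcal/mol. The oxygen-bound groups complete the eight, as the highest barriers in electronic energy above the complex of the two partners at ωB97M-V/def2-TZVP//B3LYP-D3(BJ)/def2-SVP in the gas phase in the series are about the same: 10.0 kcal/mol for the trifluoromethoxy member and 10.0 kcal/mol for the acetoxy member. Across all the members the calculation has a range of 5.5 kcal/mol between the lowest and the highest value of the barrier in electronic energy above the complex of the two partners at ωB97M-V/def2-TZVP//B3LYP-D3(BJ)/def2-SVP in the gas phase in the series.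

Which quantity changes from member to member along with these barriers? Every member ends in the same kind of ring, with the varied group on it. The reaction energy is the quantity to take up now. In rising order of the reaction energy in electronic energy between the minima at the two ends of the path at ωB97M-V/def2-TZVP//B3LYP-D3(BJ)/def2-SVP in the gas phase: the trifluoromethoxy member, -80.9 kcal/mol, and the acetoxy member, -80.2 kcal/mol, about the same; the (trimethylsilyl)methyl member, -71.6 kcal/mol, and the isobutyl member, -71.3 kcal/mol, and the tert-butyl member, -71.3 kcal/mol, and the propyl member, -71.2 kcal/mol, and the cyclobutyl member, -70.8 kcal/mol, about the same; the trimethylsilyl member, -62.4 kcal/mol. Does the reaction energy go along with the barrier across these eight members?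

Among the eight members, in twelve of the thirteen pairs that differ in both, the lower barrier in electronic energy above the complex of the two partners at ωB97M-V/def2-TZVP//B3LYP-D3(BJ)/def2-SVP in the gas phase goes with the higher reaction energy between the minima at the two ends of the path, in the other one with the lower; in three further pairs the barrier differs though the reaction energy does not.

The next quantity is the charge on the two alkyne carbons at the transition state. Bond orders are Wiberg bond orders in the IAO basis and charges are IAO charges, at B3LYP-D3(BJ)/def2-SVP. C3 bears the varied group, and for the silicon-bound group the calculation places on it a charge of -0.26 e on C3 at the transition state of the trimethylsilyl member. The oxygen-bound groups come with a charge of 0.19 e on C3 at the transition state of the trifluoromethoxy member and a charge of 0.21 e on C3 at the transition state of the acetoxy member. Three of the carbon-bound groups have a charge of 0.04 e on C3 at the transition state of the propyl member, a charge of 0.04 e on C3 at the transition state of the tert-butyl member and a charge of 0.05 e on C3 at the transition state of the isobutyl member. The remaining two have a charge of 0.04 e on C3 at the transition state of the cyclobutyl member and a charge of 0.04 e on C3 at the transition state of the (trimethylsilyl)methyl member. Does the charge on C3 go along with the barrier?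

Among the eight members, in twelve of the thirteen pairs that differ in both, the lower barrier in electronic energy above the complex of the two partners at ωB97M-V/def2-TZVP//B3LYP-D3(BJ)/def2-SVP in the gas phase goes with the more negative charge on C3 at the transition state, in the other one with the more positive; in three further pairs the barrier differs though that charge does not.

The other alkyne carbon, C6, holds the ethyl group in every member. For the silicon-bound group the computed structure carries a charge of 0.04 e on C6 at the transition state of the trimethylsilyl member. The oxygen-bound groups have a charge of -0.04 e on C6 at the transition state of the trifluoromethoxy member and a charge of -0.06 e on C6 at the transition state of the acetoxy member. Among the carbon-bound groups there are a charge of -0.03 e on C6 at the transition state of the (trimethylsilyl)methyl member, a charge of -0.01 e on C6 at the transition state of the cyclobutyl member and a charge of -0.01 e on C6 at the transition state of the propyl member. The remaining two have a charge of -0.01 e on C6 at the transition state of the tert-butyl member and a charge of -0.01 e on C6 at the transition state of the isobutyl member. Does the charge on C6 go along with the barrier?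

Among the eight members, in eleven of the twelve pairs that differ in both, the lower barrier in electronic energy above the complex of the two partners at ωB97M-V/def2-TZVP//B3LYP-D3(BJ)/def2-SVP in the gas phase goes with the more positive charge on C6 at the transition state, in the other one with the more negative; in four further pairs the barrier differs though that charge does not.

The last question concerns the two new bonds. Where on the path does the transition state stand, and which of the two bonds has come further there? The transition state is early in all eight members. Take the bond at the carbon with the ethyl group. In rising order of the share of its change in bond order that C5-C6 has made at the transition state: the (trimethylsilyl)methyl member, 25%; the cyclobutyl member, 32%, and the isobutyl member, 32%, and the propyl member, 32%, and the tert-butyl member, 32%, and the trimethylsilyl member, 32%, and the acetoxy member, 33%, and the trifluoromethoxy member, 35%, about the same. Now take the bond at the carbon with the varied group. For C7-C3 the calculation finds that C7-C3 has covered 8% of the way to its product bond order at the transition state of the trimethylsilyl member, and that C7-C3 has covered 4% of the way to its product bond order at the transition state of the (trimethylsilyl)methyl member.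

What do the distances at the saddle point look like? For the silicon-bound group, C5-C6 at the transition state of the trimethylsilyl member, 1.96 Å, is shorter than C7-C3, 2.72 Å. One of the oxygen-bound groups gives a second case: C7-C3 at the transition state of the trifluoromethoxy member, 2.85 Å, is longer than C5-C6, 1.94 Å. The member with silicon one atom out from C3 gives a third: C7-C3 at the transition state of the (trimethylsilyl)methyl member, 2.80 Å, is longer than C5-C6, 2.08 Å. For that same member, the bond orders give the last word on the two new bonds: at the transition state of the (trimethylsilyl)methyl member, C5-C6 is further along than C7-C3.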